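The hydrogen member is drawn as `[CH2:2]=[CH:1][CH:9]=[CH2:6].Clc1ccccc1[CH:3]=[O:8]>>Clc1ccccc1[C@H:3]1[CH2:2][CH:1]=[CH:9][CH2:6][O:8]1` and the chloro member as `Cl/[CH:2]=[CH:1]/[CH:9]=[CH2:6].Clc1ccccc1[CH:3]=[O:8]>>Clc1ccccc1[C@H:3]1[C@H:2](Cl)[CH:1]=[CH:9][CH2:6][O:8]1`. Both start from the same aldehyde, `[O:8]=[CH:3]c1ccccc1Cl`, whose carbonyl carbon C3 stands on a benzene ring that carries a chlorine on the neighbouring ring carbon. The other partner is an open chain of four carbons, C2, C1, C9 and C6, drawn with double bonds at C2-C1 and C9-C6. Two bonds form in each reaction, C2-C3 and C6-O8, and the drawn product holds a six-membered ring with one oxygen in it. C3-O8 drops to a single bond, C2-C1 and C9-C6 each drop to a single bond, and C1-C9 rises to a double bond.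

The one change sits on C2. In `[CH2:2]=[CH:1][CH:9]=[CH2:6]` that carbon is a methylene end, and in `[CH2:6]=[CH:9]/[CH:1]=[CH:2]/Cl` it bears a chlorine in place of one hydrogen. C2 is thus an atom that takes up a new bond, and in the drawn chloro product it stands next to C3, which bears the aryl ring. Nothing else differs between the two.

From the structures the forecaster reasoned that the barrier would depend chiefly on how readily the diene end at C2 could donate into the carbonyl carbon. It reasoned that chlorine on C2 would withdraw electron density and so weaken that donation. The forecaster argued that the new bond would then join two substituted carbons, and that this should add to the barrier. The forecaster expected the hydrogen member to have the lower barrier and guessed a figure for the gap.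

Unless something else is named, an energy here is an electronic energy at ωB97M-V/def2-TZVP on geometries from B3LYP-D3(BJ)/def2-SVP in the gas phase and a barrier is counted from the separated molecules. Each member's transition state is the exo one; the endo paths are not compared here. The blind forecast that the hydrogen member would have the lower barrier holds: the barrier in electronic energy above the separated molecules at ωB97M-V/def2-TZVP//B3LYP-D3(BJ)/def2-SVP in the gas phase for the hydrogen member, 25.3 kcal/mol, is lower than that for the chloro member, 27.2 kcal/mol. On the size of the difference, the blind forecast of 2.0 kcal/mol for the gap by which the hydrogen member would lie below the other, both barriers taken in electronic energy above the separated molecules at ωB97M-V/def2-TZVP//B3LYP-D3(BJ)/def2-SVP in the gas phase, came out 0.1 kcal/mol too large, which counts as a hit. In the calculation, the barrier in electronic energy above the separated molecules at ωB97M-V/def2-TZVP//B3LYP-D3(BJ)/def2-SVP in the gas phase of the chloro member lies 1.9 kcal/mol above that of the hydrogen member.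

The transition states come next. The bond orders are of Wiberg's kind, in the IAO basis and the charges are IAO charges, at B3LYP-D3(BJ)/def2-SVP. The bond to ask about now is C2-C3, which ends on the changed carbon. Beside it stand the charges on the other reacting atoms. The two members are about the same in the share of its change in bond order that C2-C3 has made, the charge on C6, the charge on C3 and the charge on O8, all at the transition state.

The other forming bond is C6-O8, at the opposite end of the chain from the changed carbon. C6-O8 has covered 43% of the way to its product bond order at the transition state of the hydrogen member, and C6-O8 has covered 48% of the way to its product bond order at the transition state of the chloro member. Taking the two forming bonds of one member, at the transition state of the hydrogen member, C2-C3 and C6-O8 are about equally far along.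

On the carbon that bears the change, the charge on C2 at the transition state of the hydrogen member, -0.29 e, is more negative than that at the transition state of the chloro member, -0.17 e. As for the place of the saddle point on the path, the transition state is central in both members.

Each step ends in its drawn six-membered product. The hydrogen member comes out with a reaction energy of -26.5 kcal/mol in electronic energy between the separate, relaxed molecules of the two sides at ωB97M-V/def2-TZVP//B3LYP-D3(BJ)/def2-SVP in the gas phase for the hydrogen member. The chloro member comes out with a reaction energy of -25.5 kcal/mol in electronic energy between the separate, relaxed molecules of the two sides at ωB97M-V/def2-TZVP//B3LYP-D3(BJ)/def2-SVP in the gas phase for the chloro member.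

One further pair of barriers closes the comparison. The barrier in electronic energy above the separated molecules at B3LYP-D3(BJ)/def2-SVP in the gas phase for the chloro member, 21.1 kcal/mol, is higher than that for the hydrogen member, 19.8 kcal/mol.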